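Let us start with what is on the board: `COC(=O)[N:9]=[N+:5]=[N-:8].COC[C:3]#[C:2]C>>COC[c:3]1[n:8][n:5][n:9](C(=O)OC)[c:2]1C`. The ester group sits on N9, at one end of the chain N9, N5, N8. On the alkyne, C2 carries a methyl group and C3 carries a methoxymethyl group. The new bonds are N9-C2 and N8-C3, and they close a ring of five atoms.

The step drawn here, read from left to right, is a 1,3-dipolar cycloaddition of an azide to an alkyne.

The forecaster reasoned that the ester group on N9 would make the azide more electrophilic. It reasoned that the filled pi orbital of the alkyne should then donate into the azide, and that this should help the barrier. The forecaster thought that the two substituted ends of the alkyne would work against this. It expected some cost in distortion from bending the azide and moving the alkyne substituents out of line. It expected a barrier somewhat below that of an unactivated azide and not much lower. The forecaster expected a downhill reaction. It reasoned that two new sigma bonds would come at the expense of one pi bond from each partner. It expected the triazole ring to add stabilisation of its own. It expected the substituents on the ring to make the reaction energy somewhat less negative than in the parent case.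

Before we count anything, the level is ωB97M-V/def2-TZVP//B3LYP-D3(BJ)/def2-SVP in the gas phase, the energies are given in electronic energy and a barrier is counted from the separated molecules, unless something else is named. For the climb, the calculation gives a barrier that comes to 19.8 kcal/mol in electronic energy above the separated molecules at ωB97M-V/def2-TZVP//B3LYP-D3(BJ)/def2-SVP in the gas phase. The blind forecast of 25.0 kcal/mol for the barrier in electronic energy above the separated molecules at ωB97M-V/def2-TZVP//B3LYP-D3(BJ)/def2-SVP in the gas phase turned out 5.2 kcal/mol too high.

From where do we count? The board has a second zero, and from it we write down a barrier that comes to 24.6 kcal/mol in electronic energy above the complex of the two partners at ωB97M-V/def2-TZVP//B3LYP-D3(BJ)/def2-SVP in the gas phase. Counted from the complex of the two partners the barrier in electronic energy at B3LYP-D3(BJ)/def2-SVP in the gas phase is 7.7 kcal/mol higher than counted from the separated molecules. Keep basis-set superposition in mind: with a double-zeta basis, partners that sit close use each other's basis functions, so the complex and the saddle point both come out a few kcal/mol too low relative to the separated molecules.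

Now we keep the structures and change the method. One set of structures, the saddle point and the minima on both sides as optimised at B3LYP-D3(BJ)/def2-SVP, gives a barrier in electronic energy above the separated molecules in the gas phase of 13.0 kcal/mol at B3LYP-D3(BJ)/def2-SVP, 17.7 kcal/mol at B3LYP/6-31G(d), 16.8 kcal/mol at B3LYP-D3(BJ)/def2-TZVP, 17.7 kcal/mol at M06-2X/6-31G(d) and 19.8 kcal/mol at ωB97M-V/def2-TZVP. Changing only the basis set, from B3LYP-D3(BJ)/def2-SVP to B3LYP-D3(BJ)/def2-TZVP//B3LYP-D3(BJ)/def2-SVP the barrier, counted from the separated molecules, rises by 3.8 kcal/mol; both barriers are in electronic energy in the gas phase. Changing functional and basis set, from B3LYP-D3(BJ)/def2-SVP to M06-2X/6-31G(d)//B3LYP-D3(BJ)/def2-SVP the barrier, counted from the separated molecules, rises by 4.7 kcal/mol; both barriers are in electronic energy in the gas phase. For the third comparison on the board, from B3LYP-D3(BJ)/def2-SVP to B3LYP/6-31G(d)//B3LYP-D3(BJ)/def2-SVP the barrier, counted from the separated molecules, rises by 4.7 kcal/mol; both barriers are in electronic energy in the gas phase.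

Where does the step lead? The path ends with a -62.8 kcal/mol reaction energy in electronic energy between the minima at the two ends of the path at ωB97M-V/def2-TZVP//B3LYP-D3(BJ)/def2-SVP in the gas phase. We also note a -61.3 kcal/mol reaction energy in electronic energy between the minima at the two ends of the path at B3LYP-D3(BJ)/def2-SVP in the gas phase. The two sides give a -67.6 kcal/mol reaction energy in electronic energy between the separate, relaxed molecules of the two sides at ωB97M-V/def2-TZVP//B3LYP-D3(BJ)/def2-SVP in the gas phase. As for the energy of the whole step, the blind forecast of -58.0 kcal/mol for the reaction energy in electronic energy between the separate, relaxed molecules of the two sides at ωB97M-V/def2-TZVP//B3LYP-D3(BJ)/def2-SVP in the gas phase turned out 9.6 kcal/mol too high.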